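What barrier and what lengths of the two changing bonds at the saddle point does the calculation give for `c1c(-c2nn(cc2C=O)-c2nc3c([c:6](cc(Cl)c3)[Cl:7])o2)ccc(c1)Br.n1[n-:1]ccc1>>c1(nc2cc(Cl)c[c:6](-[n:1]3nccc3)c2o1)-n1cc(c(n1)-c1ccc(Br)cc1)C=O.[Cl-:7]`?

The step is an attack by an anionic nucleophile at a halogen-bearing aromatic carbon.

On seeing the structures, the forecaster thought that N1 would attack C6 and that chloride would leave in one concerted displacement. It judged that the ring would have only moderate activation. The forecaster thought that attack at C6 would place negative charge mainly on the ring positions ortho and para to it. It reasoned that the other chlorine should help a little through induction. It argued that the neighbouring ring oxygen should withdraw inductively and that its lone pairs should repel the incoming charge. The forecaster reasoned that the formylpyrazolyl group should draw density away and spread the excess charge over a large framework in the gas phase. It reasoned that a delocalised, fairly weak nucleophile such as the pyrazolide should gain less from attack than a localised anion would. The forecaster assumed that the attraction between ion and dipole must be partly given up on reaching the transition state. From these considerations the forecaster inferred a figure for the barrier. The forecaster pictured substantial bond formation at the saddle point. It reasoned that C6-N1 should be well short of a van der Waals contact and longer than the bond in the product. It reasoned that C6-Cl7 should be clearly stretched because chloride departure should accompany addition in one concerted event.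

Now the answer itself. Counting starts at the two partners' complex, in gas-phase electronic energy. A neural network potential named OrbMol v2 supplied both energies and geometries.

This step has a barrier that comes to 18.2 kcal/mol. The blind forecast of 20.0 kcal/mol for the barrier turned out 1.8 kcal/mol too high. The energy balance of the step comes out as a -31.2 kcal/mol reaction energy from start to end of the path, the products lying together as one complex. The start is one located arrangement of the partners, in one conformer, which need not be the lowest.

The charges and the Wiberg bond orders are from GFN2-xTB. How far have the two bonds changed? The optimised structure carries a C6-N1 bond order of 0.40 at the saddle point and a C6-Cl7 bond order of 0.92.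

For the bond to nitrogen, the computed geometries have C6-N1 at 1.40 Å in the path's last minimum and C6-N1 at 1.95 Å in the transition state. The guess of 1.85 Å for C6-N1 ended up 0.10 Å too short.

For the bond to chlorine, the computation gives C6-Cl7 measuring 1.73 Å at the start of the path and C6-Cl7 at 1.78 Å at the saddle point. The forecast of 2.10 Å for C6-Cl7 proved 0.32 Å too long. The potential mimics ωB97M-V/def2-TZVPD. A fit to DFT on related steps lowered the energy of the saddle point by three tenths of a kcal/mol.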